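Which bonds have to be made and broken in `COC(=O)O[C:5](=[CH2:7])[CH-:1][N+:2](C)=[CH2:4]>>COC(=O)O[C:5]1=[CH:1][N:2](C)[CH2:4][CH2:7]1`, and what is each molecule on the two sides of the arrow?

As drawn, from left to right, this step is a 1,5-electrocyclisation of a C-vinyl azomethine ylide.

C4-C7 is the one new bond, and it joins the two methylene ends of the open chain. No connection between labelled atoms is lost as drawn; what disappears is two double bonds. N2-C4 drops to a single bond, and C5-C7 drops to a single bond as well. C1-C5 rises to a double bond.

The molecule on the left is an open chain with two formal charges on neighbouring atoms: a minus charge at C1, which bears one hydrogen, and a plus charge at N2. C4 is a methylene carbon double-bonded to N2, and C7 is a methylene carbon double-bonded to C5. C5 bears a methyl carbonate group through an oxygen atom, and N2 bears a methyl group.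

The molecule on the right is a neutral one, with no formal charge at any atom. It contains a five-membered ring made of four carbons and one nitrogen, and that ring holds one carbon-carbon double bond. C4 and C7 are now two neighbouring methylene groups in the ring.

Each reaction energy is the difference between the reactant and the product, each at its lowest located minimum: what the product side has, less what the reactant side has; the class is one in which one molecule becomes another; everything here is at B3LYP-D3(BJ)/def2-SVP in the gas phase, the geometries and harmonic frequencies too.

This step's reaction energy is -36.5 kcal/mol in electronic energy and -34.3 kcal/mol with zero-point energy: a correction of +2.2 kcal/mol.

Zero-point energy is what vibrations hold even at absolute zero; no molecule is gained or lost here, so the correction reflects stiffer or softer vibrations, not more or fewer of them.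

Leaving the class aside and counting all 14,077 computed steps in which one molecule becomes another, none larger than 26 non-hydrogen atoms, the median of the corrections is 0.0 kcal/mol and four in five fall between -0.9 kcal/mol and +1.8 kcal/mol; a step of an unknown class can go by its electronic reaction energy alone, give or take 1.8 kcal/mol.

Narrowed to this class (124 counted steps) the median correction is +2.1 kcal/mol and four in five fall between +1.8 kcal/mol and +2.5 kcal/mol; this step lies inside that range.

The class's rule gives a further step's reaction energy with zero-point energy as its electronic reaction energy plus 2.1 kcal/mol, give or take 0.4 kcal/mol (how far that range reaches from its median); it is the correction's spread that the margin measures: how accurate the reaction energy is at this level is another matter.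

This step by the coarser rule: -36.5 kcal/mol unchanged, against -34.3 kcal/mol from the calculation, a gap of 2.2 kcal/mol, outside that rule's margin of 1.8 kcal/mol.

With the class known, -36.5 kcal/mol plus 2.1 kcal/mol comes to -34.4 kcal/mol, which leaves 0.1 kcal/mol to the computed -34.3 kcal/mol, inside the class's margin of 0.4 kcal/mol; here the class's rule comes nearer.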